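Bonds first: we put the aryl bromide and its copper amidate partner on the board, `CC(C)(C)OC(=O)Cc1cn2nc(-c3cc[c:1]([Br:4])cc3)ccc2n1.[Cu:6]<-1([N:3]2CCCC2=[O:5])<-[NH:2](C)CC[NH]1C>>[Cu:6]<-1([N:3]2C(CCC2)=[O:5])([Br:4])(<-[NH:2](CC[NH]1C)C)[c:1]1ccc(cc1)-c1ccc2n(cc(n2)CC(OC(C)(C)C)=O)n1`. By the drawing, Cu6-C1 and Cu6-Br4 form while C1-Br4 breaks. The step is the cleavage of an aryl-halogen bond at a neutral copper complex, an oxidative addition. We read the aryl partner outward from C1: a benzene ring holds Br4 at C1, and at the para carbon it holds a fused imidazopyridazine, whose imidazole ring carries a methylene arm ending in a tert-butyl ester. OrbMol v2 (a neural network potential) provided both geometries and energies. Now we turn to the metal. In the starting complex Cu6 bears dimethylethylenediamine and a deprotonated pyrrolidinone. Within that set, N3 is the ring nitrogen bonded to Cu6, O5 is the carbonyl oxygen on the neighbouring ring carbon, and H2 sits on a diamine nitrogen. Both diamine nitrogens carry a methyl group and a hydrogen, with an ethylene bridge between them. The drawn product holds C1, Br4, N3 and both diamine nitrogens on Cu6.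

What does the drawing leave open? Do the partners begin as separate molecules or as one unit? At the start the two molecules form a single complex. Does the aryl bromide already hold on to Cu6 at the outset? At the start the aryl halide lies beside the complex and is not bound to Cu6, so the barrier holds its whole approach. Which spin state are we working on? All three points were computed with paired spins, as a singlet. What happens between the amine hydrogen H2 and the carbonyl oxygen O5 along the way? The contact H2···O5 stays at 2.0 Å throughout.

We follow the breaking bond first. C1-Br4 passes from 1.90 Å through 2.24 Å at the top to 3.01 Å. The new bonds to the metal come next. At the top Cu6-C1 is 2.03 Å, at the finish 1.91 Å. At the top Cu6-Br4 is 2.36 Å, at the finish 2.34 Å. Around the metal we read the angles. The angle C1-Cu6-Br4 moves from 61° at the top to 90° at the finish. At the top the angle N3-Cu6-C1 is 97°, at the finish 82°. The amidate nitrogen stays on Cu6. Cu6-N3 is 1.97 Å at the top and 1.91 Å at the finish.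

Now for the energies. OrbMol v2 was fitted to ωB97M-V/def2-TZVPD, and a small network taught at this level on like steps corrected its electronic energies. The electronic energies hold no zero-point energy. The zero is the first minimum, in gas-phase electronic energy, unless noted. The step passes over a saddle point 15.3 kcal/mol above the start in electronic energy, and beside it we write a free energy barrier of 15.1 kcal/mol at 298 K and one atmosphere (low modes treated after Grimme). Just one starting conformer and arrangement of the partners was followed. Counted from the start, the final form is 8.2 kcal/mol higher in electronic energy. The free energy of the step at 298 K comes to 7.6 kcal/mol. The thermal terms stem from the potential without the correction. At the end of this step one nitrogen of the chelating ligand is held only loosely by copper.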